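`CCC(=O)[C:5]1=[CH:9][CH:8]=[CH:2][S:3][C:6]1(C)C>>CCC(=O)[C:5](/[CH:9]=[CH:8]\[CH:2]=[S:3])=[C:6](C)C`

`C[C:6]1(C)[CH:5]=[CH:9][CH:8]=[CH:2][S:3]1>>C[C:6](C)=[CH:5]/[CH:9]=[CH:8]\[CH:2]=[S:3]`

Taken from left to right as drawn, the one reaction is a six-electron ring opening of a 2H-thiopyran, in which the bond from sulfur to the saturated ring carbon breaks, to an open-chain thiocarbonyl compound with a cis middle double bond and so is the other.

The single change between the two structures is the group on C5: the propanoyl member carries a propanoyl group there, the hydrogen member a hydrogen atom. On the left-hand side of each reaction stands a six-membered ring of one sulfur atom and five carbon atoms. Within it, C6 is the saturated carbon, and S3 is bonded to both C2 and C6. On the right-hand side stands an open chain with the atom sequence C6, C5, C9, C8, C2, S3, and S3 is its terminal atom. The bond changes are the same in both reactions. S3-C6 breaks, and the ring is gone. S3-C2 rises to a double bond, C6-C5 rises to a double bond and C9-C8 rises to a double bond. C5-C9 drops to a single bond, and C8-C2 drops to a single bond. On the left-hand side the varied group is attached to C5, an end of both C6-C5 and C5-C9, and C5 is the direct neighbour of C6, which holds the bond that breaks. On the right-hand side the group stands on the same atom, C5, now doubly bonded to C6.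

Right-hand side less left-hand side, taken between the reactant and the product, each at its lowest located minimum: that is either member's reaction energy; reaction energies are ranked with their signs, the more negative being the lower, and not ranked at 1.0 kcal/mol or less apart; the reaction energies compared are electronic ones, from the single level B3LYP-D3(BJ)/def2-SVP; the same structures, those optimised in the gas phase, are used in both media.

Taken in the gas phase, the reaction energy is 18.3 kcal/mol in the propanoyl member's case and 10.9 kcal/mol in the hydrogen member's; the hydrogen member's reaction energy is the lower of the two, by 7.4 kcal/mol.

The propanoyl member's reaction energy in a conductor-like polarizable continuum model of acetonitrile amounts to 16.8 kcal/mol, the hydrogen member's to 8.2 kcal/mol: a difference of 8.6 kcal/mol, and the hydrogen member lies lower.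

The hydrogen member's reaction energy less the propanoyl member's equals the energy of an exchange on paper, in which the hydrogen member's reaction runs forwards and the propanoyl member's backwards.

On going from the gas phase to the conductor-like model of acetonitrile the reaction energy of the propanoyl member shifts by -1.5 kcal/mol, the one of the hydrogen member by -2.7 kcal/mol; with its sign, the difference is -7.4 kcal/mol before and -8.6 kcal/mol after the change, 1.2 kcal/mol apart.

In this class, where 222 pairs of 205 reactions are counted, signs aside, the median is 1.5 kcal/mol for a reaction energy's shift and 0.6 kcal/mol for a difference's change, and 1.3 kcal/mol bounds the change in eight pairs out of ten; of 181 pairs with a lower member in the gas phase, that member is still the lower in the conductor-like model of acetonitrile in 173, the other one in none, and the call is too close in 8; this pair is part of that count.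

Given a further pair from this class, the difference in the gas phase is kept as the estimate in the conductor-like model of acetonitrile, with 1.3 kcal/mol either way covering eight cases out of ten; the lower member stays the lower in 173 of 181 pairs that can be ranked; one reaction energy alone shifts by 1.5 kcal/mol in the median, at least double the 0.6 kcal/mol of a difference; whether the continuum model is right in itself, these counts do not say.

Held against that rule, this pair's difference changes by 1.2 kcal/mol, within the rule's 1.3 kcal/mol; the ranking is the same both times: the hydrogen member lies lower in the gas phase and in the conductor-like model of acetonitrile.

How often such an estimate holds was counted on some computed cases of the class; for further cases it may hold less often.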